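`CC(=O)[C@@H:8]1[CH2:4][C:7](c2ccccc2)=[N:9]1`

Notes to self, one step. Start at C8: it carries an acetyl group, bonded through the carbonyl carbon, plus one hydrogen, and it is a stereocentre. C7 carries a phenyl ring and is double-bonded to N9. C4 is a methylene with two hydrogens, bonded to C8 on one side and to C7 on the other. N9 has no substituent: its two neighbours are C7 and C8. So the reactant is a four-membered ring of C8, C4, C7 and N9, with the acetyl group and the phenyl ring on the two carbons flanking N9.

The reaction as drawn is `CC(=O)[C@@H:8]1[CH2:4][C:7](c2ccccc2)=[N:9]1>>CC(=O)/[CH:8]=[N:9]\[C:7](c1ccccc1)=[CH2:4]`.

Walk the product chain from one end. C4 is now a terminal methylene, double-bonded to C7. C7 keeps its phenyl ring and is singly bonded to N9. N9 is double-bonded to C8, and C8 keeps its acetyl group and its hydrogen. So C4-C8 breaks and the ring opens. Read against the reactant, C4-C7 rises to a double bond, N9-C8 rises to a double bond, and C7-N9 drops to a single bond. That touches every bond of the ring. No hydrogen changes its carbon. C8 stops being a stereocentre, with three neighbours left: the carbonyl carbon, N9 and its hydrogen. As drawn, the acetyl group and C7 stand on the same side of the double bond between C8 and N9. The drawn product therefore has three double bonds in alternation along the chain from C4 to the acetyl oxygen.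

What does breaking C4-C8 cost?

Energies are electronic, at B3LYP-D3(BJ)/def2-SVP; the barrier is counted from the minimum at the reactant end of the path; each number in a solvent rests on single points at the gas-phase geometries and is set against the gas phase; 0.5 kcal/mol or less counts as about the same.

For this ring opening the calculation finds a barrier of 33.1 kcal/mol in the gas phase.

In the conductor-like model acetonitrile lowers the barrier by 1.5 kcal/mol and toluene lowers it by 0.7 kcal/mol.

In SMD acetonitrile lowers the barrier by 0.5 kcal/mol and toluene raises it by 0.4 kcal/mol: both count as about the same as in the gas phase.

Between the conductor-like model and SMD the barrier differs most for toluene: by 1.1 kcal/mol, SMD's being the higher.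

By charge is meant the IAO charge.

The labelled atoms are C4, the methylene carbon; C7, the carbon bearing the phenyl ring; C8, the carbon bearing the acetyl group; and N9, the ring nitrogen: C4-C8 breaks, C4-C7 rises to a double bond, N9-C8 rises to a double bond, and C7-N9 drops to a single bond.

The labelled atoms bear about as much charge, whatever its sign, at the transition state as at the reactant end of the path.

Of every 100 steps computed alike whose labelled atoms bear about as much charge, signs aside, at the transition state, acetonitrile in the conductor-like model lowers the barrier in 48, leaves it about the same in 35 and raises it in 17: this step is one of the 48 with the lower barrier; in SMD acetonitrile leaves this step's barrier about the same.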